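`CC(=O)OC[C:1]1=[CH:8][CH:3]=[CH:5][CH2:10][S:9](=O)(=O)[CH2:2]1`

Student: How far along its path does the saddle point of this step lie, and does the step go with its class?

Tutor: Start with what the drawing puts on and beside the reacting atoms. S9 is a sulfur carrying two oxygens by double bonds, and its remaining two bonds go to the methylene carbons C2 and C10. C2 has C1 as its other neighbour, and C1 bears a side chain: a methylene group joined through oxygen to an acetyl group, which makes it an acetate ester. C10 has C5 as its other neighbour, and C5 bears one hydrogen and no group. So the two carbons on sulfur differ in what stands next to them: the ester side chain is attached to the neighbour of C2, and the neighbour of C10 has nothing of the kind. The reaction as drawn runs `CC(=O)OC[C:1]1=[CH:8][CH:3]=[CH:5][CH2:10][S:9](=O)(=O)[CH2:2]1>>CC(=O)OC[C:1](/[CH:8]=[CH:3]\[CH:5]=[CH2:10])=[CH2:2].O=[S:9]=O`. As drawn, from left to right, this step is a cheletropic loss of sulfur dioxide from a 2,7-dihydrothiepine 1,1-dioxide to a hexa-1,3,5-triene whose middle double bond is cis along the chain.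

Now go through it atom by atom. Count the ring of the reactant: six carbons and one sulfur, seven atoms in all. Going round from C1, you meet C8, C3, C5, C10, S9 and C2, and then C1 again. The ring double bonds are C1-C8 and C3-C5, and C3-C8 is the single bond between them.

Two bonds break, C10-S9 and C2-S9, and S9 leaves with its two oxygens as sulfur dioxide, `O=S=O`. No new bond joins C2 to C10, so the ring opens into a chain, `[CH2:10]=[CH:5]/[CH:3]=[CH:8]\[C:1](=[CH2:2])COC(C)=O`, with C2 and C10 as its methylene ends. Now follow the carbons along that chain. At one end, C1-C2 rises to a double bond and C1-C8 drops to a single bond. In the middle, C3-C8 rises to a double bond and C3-C5 drops to a single bond. At the other end, C5-C10 rises to a double bond. The ester side chain stays on C1, and none of its bonds changes in the drawing. C8, C3 and C5 each keep their hydrogen. One molecule goes in, and two molecules come out.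

That leaves two questions for the path. How far have C10-S9 and C2-S9 come at the saddle point, and where does that stand among steps of the same class?

How far a bond has come means the share that it has made of its change in Wiberg bond order between the path's two ends; energies are electronic, at B3LYP-D3(BJ)/def2-SVP, in the gas phase, counted from the minimum at the reactant end of the path. The barrier comes to 21.9 kcal/mol, the reaction energy to +13.9 kcal/mol. At the saddle point C10-S9 measures 2.37 Å (bond order 0.27) and C2-S9 measures 2.40 Å (bond order 0.26). 66%: so far, on the mean, the two breaking bonds have come at the saddle point; over 106 steps of the class, computed alike, the median is 64%, and the middle eight tenths run from 59% to 67%: this step lies at the upper edge of that span, within a point of its end. Up to a reaction energy of +12.3 kcal/mol, their median, these steps make up the less uphill half, with saddle points at a median of 63%; the other half at 65%: 2 points apart, the less uphill half the less far along, but step by step the tie is weak (a correlation of +0.47 between reaction energy and progress; under +0.50): in this class the two halves do not part clearly; this step is of the more uphill half. Three classes computed alike, in the order of their median reaction energies, each with that median and with the median of how far the bonds have come at its saddle points: a 1,5-electrocyclisation of an N-vinyl nitrile imine, 108 steps: -39.9 kcal/mol, 26%; a 6 pi electrocyclic ring closure, 176 steps: -22.7 kcal/mol, 40%; this step's class, 106 steps: +12.3 kcal/mol, 64%. On a next step of this step's class allow for 5 points to either side of the class's median: eight of ten or more of its steps lie within that. On the same geometries the more reliable ωB97M-V/def2-TZVP gives this step a barrier of 39.0 kcal/mol and a reaction energy of +22.6 kcal/mol. At ωB97M-V/def2-TZVP the median reaction energy for this step's class would be about +22 kcal/mol in place of +12.3 kcal/mol. At ωB97M-V/def2-TZVP the median reaction energy for the 1,5-electrocyclisation of an N-vinyl nitrile imine would be about -51 kcal/mol in place of -39.9 kcal/mol.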